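The forecaster's first thought on seeing `[CH:2](=[CH:5]\C(C)C)/C(NS(OC[C@H]1O[C@@H](n2c3ncnc(c3nc2)N)[C@H](O)[C@@H]1O)(=O)=O)=O.o1[cH:6][cH:9][cH:7][cH:4]1>>C(C)([C@H:5]1[C@@H:4]2O[C@@H:6]([CH:9]=[CH:7]2)[C@@H:2]1C(=O)NS(OC[C@H]1O[C@H]([C@@H]([C@@H]1O)O)n1c2ncnc(N)c2nc1)(=O)=O)C` was that the furan should be a poor partner. It reasoned that the step would sacrifice the stabilisation of the furan's ring.

What do the structures themselves show?

This is a Diels-Alder reaction.

In the substrate, C5 bears the isopropyl group and C2 bears the carbonyl group. C4 and C6 are the two furan carbons bonded to oxygen. C5-C4 forms and C2-C6 forms, while C5-C2 becomes single. In the product the oxygen bridges C4 and C6, and a double bond joins C7 and C9.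

How high should the barrier be? The forecaster judged the substrate only moderately activated, with one carbonyl group pulling on the double bond. It reasoned that the sulfonyl-bearing nitrogen would make that carbonyl somewhat more electron-poor than a simple amide. The forecaster expected the isopropyl group on C5 to donate slightly and to hinder the approach of C4. It expected that group to raise the barrier. The forecaster inferred one figure for the barrier from these effects.

Where should the forming bonds stand at the saddle point? The forecaster reasoned that the carbonyl group would make C5 the electrophilic site. It expected C4 to bond there first, with C5-C4 shorter than C2-C6. The forecaster thought the isopropyl group would resist close approach at C5 and reduce the polarisation. It concluded that the asynchronicity would be moderate. The forecaster inferred a length for each of the two bonds.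

How high is the climb in the calculation?

Coordinates and energies stem from the neural network potential OrbMol v2. The potential approximates ωB97M-V with def2-TZVPD. Geometries and energies both carry a correction from a small network taught on related steps at the potential's target DFT level.

Barriers count from the complex of both partners, as gas-phase electronic energy.

The step has an activation barrier of 26.5 kcal/mol. The blind forecast of 24.0 kcal/mol for the barrier lay 2.5 kcal/mol too low. The start is one located arrangement of the partners, in one conformer, which need not be the lowest.

What does the whole step release or cost? The balance is a reaction energy that comes to -8.2 kcal/mol between the minima at either end.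

How far have the bonds changed at the transition state? GFN2-xTB supplied the Wiberg bond orders and the charges. The alkene carries a bond order of 1.39 for C5-C2 at the saddle point. The furan ring carries a bond order of 1.27 for C4-C7, a bond order of 1.54 for C7-C9 and a bond order of 1.34 for C9-C6. The forming bonds carry a bond order of 0.46 for C5-C4 and a bond order of 0.28 for C2-C6.

Where has the charge gone? The substrate has taken up electron density at the transition state, and the furan has given up electron density at the saddle point.

What remains is the pair of lengths. The yardstick for the forming bonds is C5-C4 at 1.56 Å at the product end and C2-C6 at 1.56 Å at the end of the path. The saddle point holds C5-C4 at 1.98 Å in the transition state. The forecast of 2.10 Å for C5-C4 was 0.12 Å too long. The other forming bond appears as C2-C6 at 2.27 Å in the transition structure. The guess of 2.36 Å for C2-C6 proved 0.09 Å too long. Not drawn is a hydrogen bond at the end, from a hydrogen on nitrogen to a bridging oxygen (one bond from C4). The carbonyl group on the alkene lies away from the diene (exo), and the other approach is not told here.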